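Let us put the step on the board, `CC[B:3](CC)[CH2:5][C:8](C(F)F)=[O:2]>>CC[B:3](CC)[O:2][C:8](C(F)F)=[CH2:5]`, and name what has to be made and what has to be broken: B3-O2 forms and B3-C5 breaks. Reading the left-hand structure along the chain, we have B3 bound to C5, C5 bound to C8, and C8 carrying O2 and a difluoromethyl group. B3 keeps its two ethyl groups on both sides of the arrow, and the difluoromethyl group stays on C8. On the right, C5 is a methylene end. C5-C8 rises to a double bond and C8-O2 drops to a single bond. The step drawn here, read from left to right, is a 1,3-shift of boron from carbon to oxygen in an alpha-boryl ketone.

The saddle point and the minima on both sides of it come from an optimisation at B3LYP-D3(BJ)/def2-SVP, in gas phase. Every other level on our board is a single point on those optimised structures. Three questions are open. How high is the barrier on the way from the left-hand structure to the right-hand one? How far does that number differ from one level to the next? And where does the product lie relative to the reactant at each level?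

Unless something else is named, barriers are counted from the reactant at its lowest located minimum and given in electronic energy, in the gas phase, at B3LYP-D3(BJ)/def2-SVP. We take the shifts before the barriers themselves, one functional after another and one basis set after another. We begin by keeping the functional of the optimisation and changing the basis set. With B3LYP-D3(BJ)/def2-SVP as the reference, B3LYP-D3(BJ)/def2-TZVP//B3LYP-D3(BJ)/def2-SVP moves the barrier, counted from the reactant at its lowest located minimum, by no more than 0.5 kcal/mol, in electronic energy in the gas phase: the two values count as about the same.

Now a second density functional enters, on a basis set of its own. With B3LYP-D3(BJ)/def2-SVP as the reference, M06-2X/6-31G(d)//B3LYP-D3(BJ)/def2-SVP gives a barrier, counted from the reactant at its lowest located minimum, that is 3.1 kcal/mol lower, in electronic energy in the gas phase.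

The remaining level pairs that second functional with the basis set we met a moment ago. With B3LYP-D3(BJ)/def2-SVP as the reference, M06-2X/def2-TZVP//B3LYP-D3(BJ)/def2-SVP gives a barrier, counted from the reactant at its lowest located minimum, that is 2.8 kcal/mol lower, in electronic energy in the gas phase.

With the shifts written down, we turn to the barriers, in the same sequence. Our reference calculation returns a 15.1 kcal/mol barrier in electronic energy above the reactant at its lowest located minimum at B3LYP-D3(BJ)/def2-SVP in the gas phase. The next single point yields a 15.6 kcal/mol barrier in electronic energy above the reactant at its lowest located minimum at B3LYP-D3(BJ)/def2-TZVP//B3LYP-D3(BJ)/def2-SVP in the gas phase. With the second functional we arrive at a 12.0 kcal/mol barrier in electronic energy above the reactant at its lowest located minimum at M06-2X/6-31G(d)//B3LYP-D3(BJ)/def2-SVP in the gas phase. The remaining entry on the board is a 12.3 kcal/mol barrier in electronic energy above the reactant at its lowest located minimum at M06-2X/def2-TZVP//B3LYP-D3(BJ)/def2-SVP in the gas phase.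

Now the two ends of the path, taken in the same sequence once more. We begin with a -18.6 kcal/mol reaction energy in electronic energy between the reactant and the product, each at its lowest located minimum at B3LYP-D3(BJ)/def2-SVP in the gas phase. Beside it we write a -18.6 kcal/mol reaction energy in electronic energy between the reactant and the product, each at its lowest located minimum at B3LYP-D3(BJ)/def2-TZVP//B3LYP-D3(BJ)/def2-SVP in the gas phase. The second functional brings us to a -20.2 kcal/mol reaction energy in electronic energy between the reactant and the product, each at its lowest located minimum at M06-2X/6-31G(d)//B3LYP-D3(BJ)/def2-SVP in the gas phase. The board closes with a -21.1 kcal/mol reaction energy in electronic energy between the reactant and the product, each at its lowest located minimum at M06-2X/def2-TZVP//B3LYP-D3(BJ)/def2-SVP in the gas phase.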